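The forecaster could see the drawn structures, the list of bonds that change, and the level and medium of the calculation; it could see no energy, no length and no bond order. The reactant `[H]/N=[C:2](/[N:5](C)[C:1]#C)[N:7](C)C` is a guanidine in which the central carbon C2 carries an imino nitrogen with its hydrogen, a dimethylamino nitrogen N7, and a nitrogen N5 that bears one methyl group and the ethynyl carbon C1. The products are `C[N:5]=[C:2]=N` and `C#[C:1][N:7](C)C`. Reading one side against the other gives the changes. N7-C1 forms. N5-C1 breaks. N7-C2 breaks. N5-C2 rises to a double bond. The ethynyl group thus moves from one nitrogen to the other while the guanidine splits into two neutral molecules, and the reacting atoms N5, C2, N7 and C1 form a ring of four atoms at the transition state.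

From these structures the forecaster reasoned that a migrating carbon bound partly to two nitrogens at a tight angle would be costly. It thought that the triple bond could take up density from the incoming lone pair of N7, so that the cost should stay below that of a saturated alkyl shift. The forecaster argued that the lone pair on N7 and the push from N5 toward the new cumulated system would both help, and that two neutral closed-shell products should keep the step from being strongly unfavourable. Its guessed barrier was built on that balance of cost and help. On geometry, the forecaster reasoned that three bonds changing in concert toward a stable product should give a balanced saddle point. It expected the breaking bond from N5 to the ethynyl carbon to be stretched from its short starting value, and it expected the forming bond from N7 to be somewhat longer still. The transition state was therefore expected to be central.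

The geometry comes before the energy. In the optimised reactant the migrating carbon is attached through N5-C1 measuring 1.35 Å at the reactant end of the path, and the bond that ties the dimethylamino group to the central carbon appears as N7-C2 measuring 1.39 Å. At the saddle point the calculation finds N7-C1 measuring 1.45 Å at the transition state, to be set beside N7-C1 measuring 1.34 Å at the product end of the path. For this new bond, the blind forecast of 1.95 Å for N7-C1 at the transition state came out 0.50 Å too long. The bond that releases the ethynyl group appears as N5-C1 measuring 2.00 Å. The forecast of 1.85 Å for N5-C1 came out 0.15 Å too short, which counts as a hit. The third bond of the ring is found as N7-C2 measuring 1.60 Å, and N5-C1 at the transition state, 2.00 Å, is longer than N7-C2, 1.60 Å.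

How far each bond has come is a matter of bond orders; by bond order is meant the Wiberg bond order in the IAO basis, by charge the IAO charge. The computed saddle point carries an N7-C1 bond order of 0.93 at the transition state, an N5-C1 bond order of 0.33 and an N7-C2 bond order of 0.71. The bond between N5 and the central carbon has an N5-C2 bond order of 1.43. Expressed as progress, N7-C1 stands at 78% of its change in bond order, and N5-C1 stands at 72% of its change in bond order. For the cleavage at the central carbon, N7-C2 stands at 37% of its change in bond order. Accordingly at the transition state, N7-C2 is less advanced than N7-C1, and at the transition state, N7-C2 is less advanced than N5-C1. Over the whole set, the three forming and breaking bonds have made 62% of their change in bond order on average at the transition state, with a synchronicity of 0.80 at the transition state. The path runs in one stage. On the question of where the saddle point lies, the blind forecast that the transition state would be central does not hold: this is a late transition state.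

The charges on the two nitrogens complete the description of the ring. N5 goes from a charge of -0.16 e on N5 at the reactant end of the path to a charge of -0.36 e on N5 at the transition state. N7 goes from a charge of -0.20 e on N7 at the reactant end of the path to a charge of 0.02 e on N7 at the transition state.

What remains is the energy, and a convention is needed: unless something else is named, an energy here is an electronic energy at B3LYP-D3(BJ)/def2-SVP in the gas phase, and a barrier is counted from the minimum at the reactant end of the path. Between the ends of the path the calculation gives a reaction energy of 17.3 kcal/mol in electronic energy between the minima at the two ends of the path at B3LYP-D3(BJ)/def2-SVP in the gas phase. Two further functionals were applied to the same structures. One yields a barrier in electronic energy above the minimum at the reactant end of the path at M06-2X/def2-TZVP//B3LYP-D3(BJ)/def2-SVP in the gas phase that comes to 59.5 kcal/mol. The other yields a barrier in electronic energy above the minimum at the reactant end of the path at ωB97M-V/def2-TZVP//B3LYP-D3(BJ)/def2-SVP in the gas phase that comes to 58.4 kcal/mol. The geometry's own functional leads to a barrier in electronic energy above the minimum at the reactant end of the path at B3LYP-D3(BJ)/def2-SVP in the gas phase that comes to 58.5 kcal/mol. As to the height of the climb, the blind forecast of 40.0 kcal/mol for the barrier in electronic energy above the minimum at the reactant end of the path at B3LYP-D3(BJ)/def2-SVP in the gas phase came out 18.5 kcal/mol too low.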